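The forecaster's first thought on seeing the two structures was that many things would have to happen in one go. Let us put them on the board so that we can read them ourselves: the reactant is `C[C:6]1([CH3:4])N[C@H:1]1[C:3]#[N:5]` and the product is `C[C@@H:6]1N[CH:1]=[C:3]=[N:5][CH2:4]1`. In the reactant we have a three-membered ring made of C6, the ring nitrogen and C1. C6 carries two methyl groups, one of which is C4 with H4 on it, and C1 carries the cyano group, C3 and N5. In the product we have a six-membered ring. Reading the two drawings side by side, C6-C1 breaks, C4-H4 breaks, C6-H4 forms and C4-N5 forms. The reacting atoms make a ring of six at the saddle point.

Now the forecaster's reasoning, as briefly as we can tell it. The forecaster reasoned that opening a carbon-carbon bond, moving a hydrogen off a plain methyl group and bending a linear cyano group into a ring would demand that many atoms reorganise at once. It reasoned that opening the small ring and making the new carbon-nitrogen bond would pay back only part of that cost. The forecaster thought that the remaining methyl group on C6 would steady positive character there, and that the cyano group would take up electron density at C1 and N5. It expected this polar character to keep the barrier from being even greater, and it expected a barrier above that of ordinary pericyclic steps. On the geometry, the forecaster pictured both heavy-atom bonds at an intermediate stage. It expected C4-N5 to be still long, since the ring would have to close from a remote methyl carbon. It expected C6-C1 to be stretched considerably from its length in the small ring. With the hydrogen in flight between its two carbons, the forecaster concluded that the transition state would be central.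

Before we write any number on the board, we say where the numbers come from.

The energies at ωB97X-D3/def2-TZVP are electronic energies in the gas phase, each side as the set optimised it: the energies and the saddle point come from the data set of Grambow, Pattanaik and Green, which checked that the motion of the imaginary mode fits the bonds that change and reports no path followed down from the saddle point. Ours, at B3LYP-D3(BJ)/def2-SVP on the set's geometries, are the bond orders (Wiberg, IAO basis), the IAO charges and any energy named at that level.

We begin with the geometry. The saddle point shows lengths of 1.23 Å for C6-H4 and 2.46 Å for C4-N5 and 1.47 Å for C4-H4 and 2.20 Å for C6-C1 at the transition state. For scale we write next to them a C6-C1 distance of 1.49 Å in the reactant and a C4-H4 distance of 1.09 Å. On the other side of the board go a C4-N5 distance of 1.49 Å in the product and a C6-H4 distance of 1.10 Å.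

Next we ask how far each bond has changed in that one picture. For the ring bond, C6-C1 stands at 83% of its change in bond order at the transition state. For the hydrogen, C4-H4 stands at 66% of its change in bond order, and C6-H4 stands at 61% of its change in bond order. On the two bonds to H4: at the transition state, C4-H4 and C6-H4 are about equally far along. For the ring closure, C4-N5 stands at 22% of its change in bond order at the transition state. Over the whole set, on average the four forming and breaking bonds stand at 58% of their change in bond order. The calculation also gives a synchronicity of 0.79 at the transition state.

What about the cyano group and the charges that the forecaster spoke of? At the saddle point the calculation gives a bond order of 2.51 for C3-N5 at the transition state and a bond order of 1.36 for C1-C3. For C1 the calculation gives -0.08 e on C1 in the reactant and -0.28 e on C1 at the transition state. For N5 it gives -0.23 e on N5 in the reactant and -0.34 e on N5 at the transition state. For C6 it gives 0.15 e on C6 in the reactant and 0.08 e on C6 at the transition state.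

Now the energies. How high is the climb? The calculation gives a barrier above the reactant that comes to 94.4 kcal/mol. Between the two sides it gives a reaction energy of 41.0 kcal/mol. For the way back it gives a 53.4 kcal/mol reverse barrier above the product.

That leaves us to go through the items one by one. On the barrier: the blind forecast of 75.0 kcal/mol for the barrier lies 19.4 kcal/mol under the calculated value. On the ring bond that opens: the blind forecast of 2.15 Å for C6-C1 at the transition state is 0.05 Å shorter than the calculated value and counts as a hit. On the bond that closes the six-membered ring: the forecast of 2.05 Å for C4-N5 is 0.41 Å shorter than the calculated value. On the position of the saddle point: the blind forecast that the transition state would be central holds: this is a central transition state.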